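Look at the two drawings with me. Both reactions start from the same ring, `Cl[C:3]1=[CH:8]CC[CH:4]=[CH:2]1`, six carbons with a chlorine on C3, and C3 stands next to the reacting carbon C8. The partner is either `[CH2:5]=[CH:1]C(N)=O`, with a carbamoyl group on C1, or `[CH2:5]=[CH:1]C=O`, with a formyl group on C1. In both partners, C5 is a bare methylene end. Which bonds must form? Two: C8-C1 and C4-C5. The reacting atoms make a ring of six atoms, and in both members the approach is exo, with the carbonyl group s-cis to the reacting C1-C5 double bond. Where does the change sit? On C1 itself, an atom that gains a bond.

What might you forecast from that alone? The forecaster reasoned that electron flow from the ring into the alkene would govern the pair. It argued that the nitrogen of the carbamoyl group would feed its lone pair into the carbonyl and blunt the pull on the alkene. The forecaster judged that the formyl group would pull harder with no donor on its carbonyl carbon. The forecaster concluded that the formyl member would have the lower barrier and that the carbamoyl member would sit above it by a definite gap.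

What does the calculation give? Barriers are counted from the separated molecules; unless something else is named they are given in electronic energy, in the gas phase, at ωB97M-V/def2-TZVP//B3LYP-D3(BJ)/def2-SVP. The blind forecast that the formyl member would have the lower barrier does not hold: the barrier in electronic energy above the separated molecules at ωB97M-V/def2-TZVP//B3LYP-D3(BJ)/def2-SVP in the gas phase for the formyl member, 18.3 kcal/mol, is higher than that for the carbamoyl member, 17.1 kcal/mol. On the size of the gap, the blind forecast of 2.5 kcal/mol for the gap by which the formyl member would lie below the other, both barriers taken in electronic energy above the separated molecules at ωB97M-V/def2-TZVP//B3LYP-D3(BJ)/def2-SVP in the gas phase, came out 3.7 kcal/mol too large. Read from one member to the other, the barrier in electronic energy above the separated molecules at ωB97M-V/def2-TZVP//B3LYP-D3(BJ)/def2-SVP in the gas phase of the carbamoyl member lies 1.2 kcal/mol below that of the formyl member.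

Now look at each member's transition state, one bond at a time. The bond orders are of Wiberg's kind, in the IAO basis and the charges are IAO charges, at B3LYP-D3(BJ)/def2-SVP. The changed group sits on C1, and the next bond to ask about is C8-C1, the new bond at that carbon. C8-C1 at the transition state of the carbamoyl member, 2.38 Å, is shorter than that bond at the transition state of the formyl member, 2.49 Å. Then move to the other end of the alkene, where C4-C5 forms at the methylene carbon. C4-C5 at the transition state of the formyl member, 2.12 Å, is shorter than that bond at the transition state of the carbamoyl member, 2.17 Å.

How do the two bonds compare inside each member? C8-C1 at the transition state of the formyl member, 2.49 Å, is longer than C4-C5, 2.12 Å, and at the transition state of the formyl member, C8-C1 is less advanced than C4-C5. For the other member, C8-C1 at the transition state of the carbamoyl member, 2.38 Å, is longer than C4-C5, 2.17 Å. Where along the path do these saddle points sit? The transition state is early in both members.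

Next come the four carbons that gain bonds: the two members are about the same in the charge on C8, the charge on C4, the charge on C1 and the charge on C5, all at the transition state. And where does the step end? The reaction energy in electronic energy between the separate, relaxed molecules of the two sides at ωB97M-V/def2-TZVP//B3LYP-D3(BJ)/def2-SVP in the gas phase for the formyl member, -38.0 kcal/mol, is higher than that for the carbamoyl member, -40.2 kcal/mol. A second pair of barriers belongs here too: the barrier in electronic energy above the separated molecules at B3LYP-D3(BJ)/def2-SVP in the gas phase for the formyl member, 10.0 kcal/mol, and that for the carbamoyl member, 9.7 kcal/mol, are about the same.

And the distances at the transition state: which one goes along with the barrier in this pair? In this pair the lower barrier in electronic energy above the separated molecules at ωB97M-V/def2-TZVP//B3LYP-D3(BJ)/def2-SVP in the gas phase goes with the shorter C8-C1 distance at the transition state.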